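`CC(C)/[CH:9]=[S+:4]/[O-:6].C[C:5](C(F)(F)F)=[CH2:7]>>CC(C)[C@@H:9]1[S:4][O:6][C@@:5](C)(C(F)(F)F)[CH2:7]1`

`CC(C)/[CH:9]=[S+:4]/[O-:6].C[C:5](C1CC1)=[CH2:7]>>CC(C)[C@H:9]1[S:4][O:6][C@:5](C)(C2CC2)[CH2:7]1`

One class holds both reactions shown: taken from left to right as drawn, either one is a 1,3-dipolar cycloaddition of a sulfine (a thiocarbonyl oxide) to an alkene.

The one change between the two structures is the group on C5: a trifluoromethyl group in the trifluoromethyl member, a cyclopropyl group in the cyclopropyl member. On the left-hand side of each reaction stand two separate molecules. One is the sulfine, with an isopropyl group on C9, a double bond C9-S4, a plus charge on S4 and a minus charge on O6. The other is the alkene, with a double bond C5-C7; C7 is a methylene end, and C5 carries a methyl group and the varied group. On the right-hand side stands one molecule, with a ring of five atoms running C9, S4, O6, C5, C7 and back to C9. For both members, two bonds are new: C9-C7 and O6-C5. C9-S4 drops to a single bond, C7-C5 drops to a single bond, and the charges on S4 and O6 are gone. The varied group sits directly on an atom whose bonds change: on the left-hand side on C5 as an alkene carbon, on the right-hand side on C5 as a ring carbon bonded to O6.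

A reaction energy is, for both members, the difference between the separate, relaxed molecules of the two sides, left-hand side subtracted from right-hand side; neither the kind of energy nor the medium changes: each number is an electronic reaction energy in the gas phase; at neither level is a structure relaxed again: reactants and products stand as optimised at B3LYP-D3(BJ)/def2-SVP; reaction energies are ranked with their signs, the more negative being the lower, and not ranked at 1.0 kcal/mol or less apart.

Taken at B3LYP/def2-SVP, the reaction energy is -37.4 kcal/mol in the trifluoromethyl member's case and -37.4 kcal/mol in the cyclopropyl member's; the two are the same to the tenth: too close to call.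

The trifluoromethyl member has a reaction energy of -46.0 kcal/mol at B3LYP-D3(BJ)/def2-SVP, the cyclopropyl member one of -47.2 kcal/mol: a difference of 1.2 kcal/mol, and the cyclopropyl member lies lower.

The cyclopropyl member's reaction energy less the trifluoromethyl member's equals the energy of an exchange on paper, in which the cyclopropyl member's reaction runs forwards and the trifluoromethyl member's backwards.

The step from B3LYP/def2-SVP to B3LYP-D3(BJ)/def2-SVP changes the reaction energy of the trifluoromethyl member by -8.6 kcal/mol and that of the cyclopropyl member by -9.8 kcal/mol: the difference goes from 0.0 kcal/mol to -1.2 kcal/mol, a change of 1.2 kcal/mol.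

For 480 pairs from 376 reactions of the class, the median shift of a reaction energy is 9.4 kcal/mol in size, the median change of a difference 0.5 kcal/mol; eight in ten differences change by 1.2 kcal/mol or less; for the 372 pairs that can be ranked at B3LYP/def2-SVP, the ranking at B3LYP-D3(BJ)/def2-SVP is the same in 347, reversed in none and too close to call in 25; this pair was itself counted.

In the case of one more pair from this class, take the difference as it stands at B3LYP/def2-SVP and use that value at B3LYP-D3(BJ)/def2-SVP: eight pairs out of ten stay within 1.2 kcal/mol; the ranking is kept in 347 of 372 ranked pairs; the 0.5 kcal/mol of a difference compares with 9.4 kcal/mol for a reaction energy on its own: at least double; the counts compare one setting with the other and give no verdict on either level.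

This pair's own difference changes by 1.2 kcal/mol between the two settings, within the rule's 1.2 kcal/mol; no ranking can be given at B3LYP/def2-SVP; at B3LYP-D3(BJ)/def2-SVP the cyclopropyl member is the lower.

How often such an estimate holds was counted on some computed cases of the class; for further cases it may hold less often.

Oxidised sulfur needs a larger basis than def2-SVP. With the geometries unchanged, a better level, ωB97M-V/def2-TZVP, gives reaction energies of -37.8 kcal/mol for the trifluoromethyl member and -38.6 kcal/mol for the cyclopropyl member.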